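`C=C[C:8]([CH:2]=[CH2:9])=[O:6].C1[CH:1]=[CH:4]1>>C=C[C:8]1=[CH:2][CH2:9][C@@H:1]2C[C@@H:4]2[O:6]1`

`CC(C)[C:8]([CH:2]=[CH2:9])=[O:6].C1[CH:1]=[CH:4]1>>CC(C)[C:8]1=[CH:2][CH2:9][C@H:1]2C[C@H:4]2[O:6]1`

The two reactions shown share their class: either one, taken from left to right as drawn, is a hetero-Diels-Alder reaction of a heterodiene with an alkene.

One group separates the two reactions: the vinyl member has an unlabelled vinyl group on C8, and the isopropyl member has an isopropyl group on that same carbon. On the left-hand side of each reaction stand two molecules, a ketone and cyclopropene. In the ketone, C8 is the carbonyl carbon, double-bonded to O6 and joined to C2, and C2 is double-bonded to the methylene end C9. In cyclopropene, C1 and C4 are the two ring carbons joined by the double bond. On the right-hand side of each reaction stands one molecule, with a six-membered ring of O6, C8, C2, C9, C1 and C4, and the three-membered ring fused to it at C1 and C4. The right-hand side has two bonds that the left-hand side lacks: C9-C1 and O6-C4. C2-C8 rises to a double bond. C9-C2, C8-O6 and C1-C4 each drop to a single bond, and no bond is gone outright. The changed group sits directly on C8 on both sides, and C8 is one of the atoms whose bonds change.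

The four numbers rest on the structures optimised at B3LYP-D3(BJ)/def2-SVP; for both members the reaction energy is taken between the separate, relaxed molecules of the two sides, right-hand side less left-hand side; the four reaction energies are electronic energies, computed for the gas phase; two reaction energies within 1.0 kcal/mol of each other are too close to call; otherwise the more negative one is named as the lower.

Taken at B3LYP-D3(BJ)/def2-SVP, the reaction energy is -58.7 kcal/mol in the vinyl member's case and -56.5 kcal/mol in the isopropyl member's; the difference comes to 2.2 kcal/mol, and the lower value belongs to the vinyl member.

At ωB97M-V/def2-TZVP the vinyl member shows a reaction energy of -56.7 kcal/mol, the isopropyl member one of -54.8 kcal/mol; the vinyl member's reaction energy is the lower of the two, by 1.9 kcal/mol.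

The isopropyl member's reaction energy less the vinyl member's equals the energy of an exchange on paper, in which the isopropyl member's reaction runs forwards and the vinyl member's backwards.

The vinyl member's reaction energy shifts by +2.0 kcal/mol between B3LYP-D3(BJ)/def2-SVP and ωB97M-V/def2-TZVP; the isopropyl member's shifts by +1.7 kcal/mol; the difference was +2.2 kcal/mol and becomes +1.9 kcal/mol: a change of 0.3 kcal/mol.

Within the class (112 counted pairs from 141 reactions), signs aside, the median is 0.7 kcal/mol for a reaction energy's shift and 0.2 kcal/mol for a difference's change, and 0.6 kcal/mol bounds the change in eight pairs out of ten; for the 76 pairs that can be ranked at B3LYP-D3(BJ)/def2-SVP, the ranking at ωB97M-V/def2-TZVP is the same in 74, reversed in none and too close to call in 2; this pair was itself counted.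

If a further pair from the class is to be judged, the difference at B3LYP-D3(BJ)/def2-SVP serves as the estimate at ωB97M-V/def2-TZVP, to within 0.6 kcal/mol eight times out of ten; the lower member stays the lower in 74 of 76 pairs that can be ranked; the 0.2 kcal/mol of a difference compares with 0.7 kcal/mol for a reaction energy on its own: at least double; agreement between the two settings is counted; the accuracy of either level is a separate matter.

This pair: a change of 0.3 kcal/mol in the difference, within the 0.6 kcal/mol that covers eight pairs in ten; at B3LYP-D3(BJ)/def2-SVP as at ωB97M-V/def2-TZVP, the lower reaction energy belongs to the vinyl member.

How often such an estimate holds was counted on some computed cases of the class; for further cases it may hold less often.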